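`CC(C)O/C=[C:9]1/[CH2:1][C:7](=O)[O:4]1`

The bonds to be made and broken lie among four labelled atoms, C1, C7, O4 and C9, in `CC(C)O/C=[C:9]1/[CH2:1][C:7](=O)[O:4]1>>CC(C)OC=[C:9]=[CH2:1].O=[C:7]=[O:4]`. The step drawn here, read from left to right, is a loss of carbon dioxide from a 4-alkylidene beta-lactone to an allene.

Two bonds have to break: C1-C7 breaks, and O4-C9 breaks. No bond forms between atoms that start apart. C1-C9 rises to a double bond, and C7-O4 rises to a double bond; each of these two pairs of atoms is joined by a single bond in the reactant.

The reactant holds a four-membered ring. Its atoms in order are C9, C1, C7 and O4, with O4 bonded back to C9. C1 is a methylene carbon: it carries two hydrogens and no other group, and its two remaining bonds go to C9 and C7. C7 is the lactone carbonyl carbon, with a doubly bonded oxygen outside the ring and a single bond to the ring oxygen O4. C9 bears no hydrogen. Beyond its two ring bonds it has a double bond out of the ring to a carbon with one hydrogen, and that carbon carries the isopropoxy group through its oxygen. The isopropoxy group keeps all its bonds as drawn.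

Two separate molecules stand on the right. In `O=[C:7]=[O:4]`, C7 now bears two doubly bonded oxygens, O4 and the carbonyl oxygen it already had. In `[CH2:1]=[C:9]=COC(C)C`, C9 now bears two double bonds and no single bond, one to the methylene end C1 and one to the carbon with the isopropoxy group.

On geometries from B3LYP-D3(BJ)/def2-SVP throughout: electronic energies in the gas phase, with barriers from the reactant at its lowest located minimum. This step's barrier reads 53.6 kcal/mol at M06-2X/def2-TZVP and 52.4 kcal/mol at ωB97M-V/def2-TZVP, a move by -1.2 kcal/mol. In its class, 39 steps computed alike, the same change comes to -1.1 kcal/mol in the median and to between -1.4 kcal/mol and -0.8 kcal/mol in eight of ten: this step lies inside that span. Add the class's median to a barrier at M06-2X/def2-TZVP: in eight of ten or more of these steps the sum lay within 0.3 kcal/mol of the barrier at ωB97M-V/def2-TZVP; on a next step of the class allow for as much. For this step the sum is 52.5 kcal/mol and the barrier at ωB97M-V/def2-TZVP 52.4 kcal/mol: 0.1 kcal/mol apart, within the allowance; without the median added the miss is 1.2 kcal/mol; this step is one of the 39 steps counted.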